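Which bonds go and which get made in `COC(=O)[C:6]1=[C:3](C(=O)OC)[CH2:7][C:5](=O)[O:2][CH2:9]1>>COC(=O)[C:6]([C:3](C(=O)OC)=[CH2:7])=[CH2:9].O=[C:5]=[O:2]`? C7-C5 and C9-O2 break, and those two are the only bonds lost outright. C7-C3, C6-C9 and O2-C5 each rise to a double bond, and C3-C6 drops to a single bond. No new pair of atoms gets joined: every bond on the product side is a connection already present in the ring.

Walk round the reactant, `COC(=O)[C:6]1=[C:3](C(=O)OC)[CH2:7][C:5](=O)[O:2][CH2:9]1`: C6, C3, C7, C5, O2, C9 and back to C6, a six-membered ring. C6 and C3 share the ring double bond, and each carries a methyl ester group. C7 and C9 are the two ring methylene carbons. C5 is the ring carbonyl carbon and O2 the ring oxygen, so C5 and O2 belong to a cyclic ester.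

Cutting C7-C5 and C9-O2 splits the ring into two fragments. One is C5 with O2 and its carbonyl oxygen: carbon dioxide, `O=C=O`. The other is the four-carbon chain C7, C3, C6, C9, which comes out as the diene `[CH2:7]=[C:3]([C:6](=[CH2:9])C(=O)OC)C(=O)OC`, with C7 and C9 as its methylene ends and the two methyl ester groups still on C3 and C6. No bond inside those ester groups changes, and no bond to hydrogen does either.

The electron bookkeeping takes three curved arrows: the pair of C7-C5 ends up in C7-C3, the second pair of C3-C6 ends up in C6-C9, and the pair of C9-O2 ends up in O2-C5. What remains to ask is how high the saddle point between the ring and the two fragments stands.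

Energies are electronic, at B3LYP-D3(BJ)/def2-SVP; the barrier is counted from the minimum at the reactant end of the path; each number in a solvent rests on single points at the gas-phase geometries and is set against the gas phase; 0.5 kcal/mol or less counts as about the same.

For this loss of carbon dioxide the calculation finds a barrier of 40.8 kcal/mol in the gas phase.

In acetonitrile the conductor-like model lowers the barrier by 0.6 kcal/mol and SMD lowers it by 0.2 kcal/mol: the second counts as about the same as in the gas phase.

In toluene the conductor-like model lowers the barrier by 0.3 kcal/mol and SMD raises it by 0.2 kcal/mol: both count as about the same as in the gas phase.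

Acetonitrile and toluene leave the barrier about where the other does, 0.3 kcal/mol apart, both in the conductor-like model.

The charges are IAO charges.

The labelled atoms are the six ring atoms as drawn, C3, C5, C6, C7, C9 and O2, and at them C7-C5 and C9-O2 break, C7-C3, C6-C9 and O2-C5 each rise to a double bond, and C3-C6 drops to a single bond.

Signs aside, the labelled atoms bear 0.24 e more charge at the transition state than at the reactant end of the path.

Of every 100 steps computed alike whose labelled atoms bear over 0.10 e more charge, signs aside, at the transition state, acetonitrile in the conductor-like model lowers the barrier in 64, leaves it about the same in 20 and raises it in 16: this step is one of the 64 with the lower barrier; in SMD acetonitrile leaves this step's barrier about the same.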